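`C[C@H:8]1[C@@H](C#N)[N:2]1[CH3:9]`

Which bonds have to be made and broken among H8, H9, C8 and C9 in `C[C@H:8]1[C@@H](C#N)[N:2]1[CH3:9]>>C[C:8]1=[N+:2]([CH2-:9])[C@@H]1C#N.[H][H]`? What changes in this step is this: a hydrogen-hydrogen bond forms, two carbon-hydrogen bonds break and a carbon-nitrogen single bond becomes a double bond; the class of this step holds steps that start from one molecule, taken from two public data sets and computed anew, that share one pattern of such changes with it. The sorting looks at the changing bonds and at which of them share an atom, at nothing beyond in the molecule; the members hold up to 7 non-hydrogen atoms.

What does the reactant look like around these atoms? It is one molecule, a three-membered ring of N2, C8 and a third carbon, all joined by single bonds. N2 is the ring nitrogen and carries a methyl group whose carbon is C9, with H9 among its three hydrogens. C8 carries H8 and a second methyl group. The third ring atom carries a cyano group and one hydrogen.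

Where do the two hydrogens come from? H8 sits on a ring carbon and H9 on a methyl carbon, two different carbons that are both bonded to N2. C8-H8 breaks, C9-H9 breaks, and H8-H9 forms, which gives a separate hydrogen molecule.

What is new in the ring product? As drawn, a double bond joins C8 to N2 inside the three-membered ring, and C8 bears its methyl group and no hydrogen. N2 carries a formal positive charge. C9, a methylene end with two hydrogens left, carries a formal negative charge on the same molecule.

Electronic energies in the gas phase, barriers from the minimum at the reactant end of the path; both levels on geometries from B3LYP-D3(BJ)/def2-SVP. This step's barrier reads 82.1 kcal/mol at B3LYP-D3(BJ)/def2-SVP and 91.3 kcal/mol at ωB97M-V/def2-TZVP, a move by +9.2 kcal/mol. Among the 49 steps of its class computed alike the median move is +8.4 kcal/mol; between +6.3 kcal/mol and +10.4 kcal/mol lie eight of ten: this step lies inside that span. Take the barrier at B3LYP-D3(BJ)/def2-SVP of a next step computed alike and add the median of its class; the barrier at ωB97M-V/def2-TZVP should lie within 2.1 kcal/mol of that: of the steps counted, eight of ten or more bear that out. If nothing is added, this step's barrier at B3LYP-D3(BJ)/def2-SVP is 9.2 kcal/mol off the one at ωB97M-V/def2-TZVP; the class's median added gives a sum of 90.5 kcal/mol, 0.8 kcal/mol away: within the allowance. The 49 steps counted include this step.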